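We put the drawing on the board: `O=S([CH3:1])(=[O:2])[c:9]1cc(Cl)c[cH:7][c:11]1-[c:10]1[c:4]([NH:5]C2CCCC2)n2cc(Br)ccc2[n:6]1`. We begin at the methyl group on sulfur, where H1 sits, and note O2 on that same sulfur. From sulfur we step to C9 of a benzene ring that also carries chlorine, then along the ring to C11. Across the next bond lies C10, in the five-membered ring of a fused bicycle whose six-membered ring holds bromine, and further out N5 holds a cyclopentyl group and H5. We mark C11-C10 as the bond that turns. The motion is a biaryl-type turn through the plane. Next to the axis, C7 bears a hydrogen, C9 bears a sulfonyl group, N6 is bare and C4 bears a nitrogen substituent. OrbMol v2 (a neural network potential) yielded both energies and geometries.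

The forecaster saw a benzene ring joined to the five-membered part of a fused bicycle, with the sulfonyl group on C9 and only H7 on C7, facing a bare N6 and the amine-bearing C4. It reasoned that the five-membered ring splayed its substituents outward and eased the contacts beside the axis, yet a tetrahedral sulfonyl group still could not lie comfortably in the plane. It therefore pictured a strongly twisted start, with the sulfonyl group on the amine's side so that H5 on N5 could reach O2 in a hydrogen-bonded ring, at the price of most of the conjugation between the rings. In the flat form it put the sulfonyl group beside N6 and H7 facing N5, and that hydrogen bond had to break completely. It judged that the sulfonyl group could spin, letting its oxygens straddle the ring plane and turning H1 or the sulfur toward N6, while H7 against N5 stayed a mild contact that the amine could bend away from. Regained conjugation handed back a little energy, and the lost hydrogen bond plus the residual strain added up to a moderate barrier.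

Now we turn to the calculation. The potential was built to copy ωB97M-V/def2-TZVPD. We sketch the path on the board. At the top C9 faces N6 and C7 faces C4. At the top the twist of one ring against the other comes to 7°; it is about 70° at the outset and about 55° at the finish. At the top the torsion angle C9-C11-C10-C4 comes to -173°. We mark the contacts next. Where C9 passes N6, H1···N6 closes to 2.25 Å at the top. At the top, where C7 meets C4, H7···N5 is down to 2.19 Å. For the frame, the angle C11-C10-C4 passes from 127° through 128° at the top to 125°, and C11-C10 is 1.48 Å at all three points. A further distance goes on the board: the contact H5···O2 is 2.1 Å at the outset, 6.7 Å at the top and 6.7 Å at the finish.

We write the energies beside the sketch. The zero is the first minimum, in gas-phase electronic energy. The climb gives a 12.0 kcal/mol barrier. The path was followed from one initial conformer. The step ends 9.5 kcal/mol above its start, and we read off a barrier of 2.5 kcal/mol for the way back.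

We now set the forecast beside these numbers. On the barrier the forecaster offered 8.0 kcal/mol, which is 4.0 kcal/mol too low. The guess for the twist at the start, 55°, lay about 15° too narrow. We finish by marking the limit of this scan on the board. Only this passage was computed, not the one that brings C9 past C4.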